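`[CH2:9]=[N+:2]=[N-:3].Clc1cccc(C[C:5]#[CH:1])c1>>Clc1cccc(C[C:5]2=[CH:1][N:3]=[N:2][CH2:9]2)c1`

`C[CH:9]=[N+:2]=[N-:3].Clc1cccc(C[C:5]#[CH:1])c1>>C[C@@H:9]1[N:2]=[N:3][CH:1]=[C:5]1Cc1cccc(Cl)c1`

As drawn, from left to right, either reaction is a 1,3-dipolar cycloaddition of a diazo compound to an alkyne.

The single change between the two structures lies on C9: this carbon bears two hydrogen atoms in the hydrogen member, whereas in the methyl member a methyl group replaces one of them. C9 is itself a reacting atom, and the methyl group therefore sits directly on an atom that gains a bond. In both members the diazo compound is a chain of three atoms, C9, N2 and N3, drawn with a positive charge on the central N2 and a negative charge on the terminal N3. The partner is the same terminal alkyne in both: C1 carries a hydrogen atom, and C5 carries a methylene group attached to a benzene ring that has a chlorine atom meta to that methylene. As drawn, two bonds form, C9-C5 and N3-C1. C9-N2 drops to a single bond, and C5-C1 drops from a triple to a double bond. Each product contains a five-membered ring of C9, N2, N3, C1 and C5, with double bonds between N2 and N3 and between C1 and C5. The chlorobenzyl group stays on C5. In the product of the methyl member, C9 is a stereocentre, drawn as one configuration, and bears the methyl group and a hydrogen atom.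

The two barriers have one kind of zero: the separated molecules; two barriers that lie 1.0 kcal/mol or less apart count as too close to call; every barrier below is computed at B3LYP-D3(BJ)/def2-SVP in the gas phase; the geometries come from B3LYP-D3(BJ)/def2-SVP for both kinds of energy, the harmonic frequencies from the same level; a zero-point-corrected energy holds the electronic energy and the zero-point energy of the harmonic vibrations. In electronic energy the calculation gives 13.0 kcal/mol for the hydrogen member and 10.5 kcal/mol for the methyl member; the methyl member's is the lower by 2.5 kcal/mol. In the zero-point-corrected energy, the hydrogen member has a barrier of 14.6 kcal/mol and the methyl member one of 11.8 kcal/mol, a gap of 2.8 kcal/mol with the methyl member as the lower. Between electronic energy and the zero-point-corrected energy the two barriers move by +1.6 kcal/mol (the hydrogen member) and +1.3 kcal/mol (the methyl member); the gap between the two, counted as the methyl member's barrier less the hydrogen member's, changes from -2.5 kcal/mol to -2.8 kcal/mol, by 0.3 kcal/mol. For the 327 pairs counted in this class, which 313 reactions make up, a single barrier moves by a median of 1.1 kcal/mol, the gap of a pair by a median of 0.2 kcal/mol, signs left aside; eight of ten gaps keep within 0.3 kcal/mol; of the 226 pairs whose gap is called in electronic energy, the order is kept in the zero-point-corrected energy by 219, turned round by none and too close to call for 7; the count holds this pair too. Should a further pair of this class come up, take the gap in electronic energy as the estimate of the gap in the zero-point-corrected energy, usually to within 0.3 kcal/mol; a barrier by itself moves by 1.1 kcal/mol in the median, at least twice as far as a gap (0.2 kcal/mol); none of these numbers says how accurate the harmonic treatment is. This pair's gap moves by 0.3 kcal/mol, within the 0.3 kcal/mol that eight of ten keep; the methyl member has the lower barrier in electronic energy and in the zero-point-corrected energy alike: the order holds.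

How often such an estimate holds was counted on some computed cases of the class; for further cases it may hold less often.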